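How high is the climb in this step, and where does the step finish? Note to self: read the drawing carefully before touching any energy. The reaction as drawn is `c1(C2CC2)nn(C)c(/[C:4](=N/O)[CH2:3][S:2]c2ccccc2)c1.c1c2c(ccc1)C(=O)[N:9](C2=O)[O:5]>>c1cccc([S:2][CH:3]/[C:4](c2cc(nn2C)C2CC2)=N\O)c1.[OH:5][N:9]1C(=O)c2ccccc2C1=O`.

As drawn, the step is a hydrogen atom transfer to the phthalimide N-oxyl radical.

Left side, the substrate: it is an oxime. C4 is double-bonded to a nitrogen bearing a hydroxyl group, and C4 also carries a five-membered ring with two adjacent nitrogens, a methyl group on one of them and a cyclopropyl group on a ring carbon. C3 is a methylene carbon joined to C4 and to S2, and S2 carries a phenyl ring. Left side, the phthalimide oxyl: O5 sits on N9 and bears the unpaired electron as drawn. N9 lies between two carbonyl carbons in a five-membered ring fused to a benzene ring.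

Right side: the former H3 sits on O5, and C3 bears the unpaired electron and keeps one hydrogen. H3-O5 forms and C3-H3 breaks.

Open questions for the saddle point: how long is each of these two bonds, with H3 shared between C3 and O5? The saddle point shows lengths of 1.24 Å for H3-O5 and 1.31 Å for C3-H3. For scale, set beside these C3-H3 at 1.09 Å at the reactant end of the path and H3-O5 at 0.97 Å at the product end.

Next, the neighbours of the reacting atoms. C3 is joined to C4 and S2, and O5 is joined to N9. How long are C4-C3, C3-S2 and N9-O5 in each of the three structures? The reactants have C4-C3 of length 1.51 Å at the reactant end of the path, C3-S2 at 1.82 Å at the start of the path and N9-O5 at 1.25 Å at the reactant end of the path. The saddle point has C4-C3 at 1.49 Å in the transition structure, C3-S2 at 1.74 Å at the saddle point and N9-O5 at 1.32 Å at the transition state. The products have a C4-C3 separation of 1.41 Å at the product end of the path, C3-S2 at 1.71 Å at the product end and N9-O5 at 1.36 Å in the path's last minimum.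

Back to the opening question, and for the energies, barriers are counted from the partners' complex, as gas-phase free energy (low modes after Grimme, 298 K, 1 atm). The source of the energies and coordinates is OrbMol v2, which is a neural network potential. The potential was fitted to ωB97M-V with def2-TZVPD. A small network trained on related steps at the potential's target DFT level corrected each electronic energy. The calculation gives this hydrogen transfer a barrier that comes to 16.1 kcal/mol. And where does the step finish? The products come in with a 0.0 kcal/mol reaction energy, from one end of the path to the other, the products lying together as one complex. The barrier counts from one arrangement and conformer of the partners, and a lower one may exist. Thermal terms stem from the uncorrected potential.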